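Here is the step, start to end: `[Pd+:1]<-1<-2([c:5]3c(c(ccc3)Br)NNC(c3ccc(cc3)OCC(F)(F)F)=O)(<-[CH2:3]=[CH2:4]2)<-[P:2](C)(C)c2ccccc2[P:6]1(C)C>>[Pd+:1]<-12<-3(<-[P:2](C)(C)c4ccccc4[P:6]3(C)C)<-[c:5]3([CH2:4][CH2:3]2)[cH]1ccc(Br)c3NNC(=O)c1ccc(OCC(F)(F)F)cc1`. Begin at the far end of the start structure, with the trifluoroethyl ether. Its oxygen sits on a benzene ring, and the para carbon of that ring carries the carbonyl of a hydrazide. The hydrazide nitrogens lead on to a second aryl ring, joining it at the carbon next to C5, and the bromine sits on the following ring carbon. That ring reaches the metal through C5, and the alkene carbons C3 and C4 sit on Pd1 as well. An arrow shows a ligand atom that lends electrons to the metal, and neighbouring carbons with arrows are held side-on as one unit. In the starting complex Pd1 holds bis(dimethylphosphino)benzene. The system is a cation with one charge, computed without a counterion. The step is the shift of an aryl carbon from cationic palladium to a bound alkene. In the drawing C5-C4 forms while Pd1-C4 breaks and Pd1-C5 loosens. Both geometries and energies were computed with a neural network potential, OrbMol v2. The alkene starts in the plane of the other ligands, so no turn from an upright form is in the barrier. On Pd1, C5 lies opposite P2 at the start and C3 opposite P6 at the end, and no rearranged form was computed.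

The forecaster had the drawing, the kind of step, the method and a note on the starting form, but no number. The forecaster reasoned that the chelating diphosphine, with its tight bite, strong donors and little bulk on the methyl groups, held the cationic metal firmly, and that neither phosphorus would leave during the step. It took the positive charge to make the alkene a good acceptor and judged the start well set up for insertion, which pointed to a moderate barrier. It treated the bond from Pd1 to the aryl carbon as already somewhat weakened by the strong donor P2, and it saw aryl groups as ready migrants whose pi system could lean toward C4 at the saddle point. The hydrazide beside the ring added crowding but perhaps also a weak stabilising contact at the start, and it let these effects cancel, with the distant bromine and fluorinated ether counting for little. The forecaster judged the step clearly downhill, as it traded a carbon-carbon pi bond and a metal-aryl bond for a strong carbon-carbon sigma bond and a metal-alkyl bond, with the ring helping to fill the vacant site. It pictured an early to middling saddle point, with Pd1-C5 stretched only modestly as the metal kept contact with the ring.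

Now the calculation, atom by atom. C5-C4 moves from 2.70 Å at the outset to 2.02 Å at the top and to 1.53 Å at the finish. The guess of 2.02 Å for C5-C4 at the saddle point met the computed value. At the outset Pd1-C5 is 2.07 Å, at the top 2.14 Å. The guess for Pd1-C5 at the saddle, 2.11 Å, came out 0.03 Å too short. Pd1-C4 is 2.31 Å at the outset, 2.33 Å at the top and 2.69 Å at the finish. Pd1-C3 is 2.11 Å at the top and 2.06 Å at the finish. C3-C4 runs from 1.36 Å through 1.43 Å at the top to 1.53 Å. Did the chelate hold on? Pd1-P2 is 2.35 Å at the outset, 2.28 Å at the top and 2.23 Å at the finish. At the top Pd1-P6 measures 2.30 Å; it is 2.27 Å at the outset and 2.36 Å at the finish. The angle P2-Pd1-P6 is 84° at the outset, 84° at the top and 86° at the finish. OrbMol v2 aims to copy ωB97M-V/def2-TZVPD; a small network trained at this level on similar steps corrected its electronic energies. The ring that moved stays on Pd1 at the end, side-on through C5 and its neighbour. The zero is the starting minimum, with gas-phase electronic energy, where nothing else is named. The path passes over a saddle point 9.8 kcal/mol above the start in electronic energy. One starting conformer underlies the barrier. For the barrier in electronic energy the forecast stood at 14.0 kcal/mol, 4.2 kcal/mol too high. The free energy profile gives a free energy barrier of 11.6 kcal/mol at 298 K and one atmosphere (low modes after Grimme). The correction enters the electronic energy only, and the thermal terms are the potential's own. The step ends 14.5 kcal/mol below its start in electronic energy. On end minus start in electronic energy the forecaster named -15.0 kcal/mol, which is 0.5 kcal/mol too low. The free energy of the step at 298 K comes to -12.0 kcal/mol. The profile also carries a return barrier of 24.3 kcal/mol in electronic energy.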